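Bonds to make in `CO[c:2]1[cH:9][cH:5]o[cH:1]1.C1COC(C[CH:4]=[O:6])O1>>CO[C:2]1=[CH:9][C@H:5]2O[C@@H:1]1[O:6][C@@H:4]2CC1OCCO1`: C5-C4 and C1-O6. Nothing is drawn as breaking outright. The rest of the change is a reshuffling of bond orders: C5-C9, C2-C1 and C4-O6 each drop to a single bond, and C9-C2 rises to a double bond.

Reading the partners: `CO[c:2]1[cH:9][cH:5]o[cH:1]1` is a furan with its methoxy group on C2. C1 and C5 are the two ring carbons bonded to the ring oxygen, and C9 links C5 to C2. Then `[O:6]=[CH:4]CC1OCCO1` is an aldehyde, C4 double-bonded to O6, with a methylene joining C4 to a dioxolane ring. In `CO[C:2]1=[CH:9][C@H:5]2O[C@@H:1]1[O:6][C@@H:4]2CC1OCCO1`, C1 and C5 are still joined through the old ring oxygen, and now also through the new link that runs via O6 and C4.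

As drawn, from left to right, this step is a hetero-Diels-Alder reaction of a diene with a heterodienophile.

At the saddle point the reacting atoms form a ring of six atoms, and the transition state is exo. The saddle point and the minima on both sides were optimised at B3LYP-D3(BJ)/def2-SVP. The other two levels, M06-2X/def2-TZVP and PBE0-D3(BJ)/def2-TZVP, are single points on those geometries.

Open questions for this one saddle point: what does leaving the geometry's own level do to the barrier? Which way does the number go at each single-point level, and by how much? Where does the barrier stand at each level once the shifts are written down? And what about the reaction energy at the same three levels?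

For the energies, the level is B3LYP-D3(BJ)/def2-SVP in the gas phase, the energies are given in electronic energy and a barrier is counted from the separated molecules, unless something else is named.

Shifts, one level at a time. In the calculation, from B3LYP-D3(BJ)/def2-SVP to M06-2X/def2-TZVP//B3LYP-D3(BJ)/def2-SVP the barrier, counted from the separated molecules, rises by 3.4 kcal/mol; both barriers are in electronic energy in the gas phase. As for the remaining single point, from B3LYP-D3(BJ)/def2-SVP to PBE0-D3(BJ)/def2-TZVP//B3LYP-D3(BJ)/def2-SVP the barrier, counted from the separated molecules, falls by 1.4 kcal/mol; both barriers are in electronic energy in the gas phase.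

Now the barriers themselves. With the saddle point and the minima on both sides kept as optimised at B3LYP-D3(BJ)/def2-SVP, the barrier in electronic energy above the separated molecules in the gas phase comes to 22.8 kcal/mol at B3LYP-D3(BJ)/def2-SVP, 26.2 kcal/mol at M06-2X/def2-TZVP and 21.4 kcal/mol at PBE0-D3(BJ)/def2-TZVP.

Last note, the energy of the whole step. The geometry's own level has a reaction energy of -0.6 kcal/mol in electronic energy between the separate, relaxed molecules of the two sides at B3LYP-D3(BJ)/def2-SVP in the gas phase. The first single point gives a reaction energy of -4.3 kcal/mol in electronic energy between the separate, relaxed molecules of the two sides at M06-2X/def2-TZVP//B3LYP-D3(BJ)/def2-SVP in the gas phase. The second single point comes to a reaction energy of -7.2 kcal/mol in electronic energy between the separate, relaxed molecules of the two sides at PBE0-D3(BJ)/def2-TZVP//B3LYP-D3(BJ)/def2-SVP in the gas phase.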